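`COc1ccc([C:10]2=[CH:6][C@@H:8]3[O:1][C:11](=O)[C@@:3]2(F)[CH:2]=[CH:5]3)cc1>>O=[C:11]=[O:1].COc1ccc(-[c:10]2[c:3](F)[cH:2][cH:5][cH:8][cH:6]2)cc1`

`COB(OC)[C:10]1=[CH:6][C@H:8]2[O:1][C:11](=O)[C@:3]1(F)[CH:2]=[CH:5]2>>O=[C:11]=[O:1].COB(OC)[c:10]1[c:3](F)[cH:2][cH:5][cH:8][cH:6]1`

Read from left to right, both reactions drawn here are of one class: each is a retro-Diels-Alder loss of carbon dioxide from the bicyclic adduct of a 2-pyrone and an alkyne.

One change between the two structures: the group on C10. In the 4-methoxyphenyl member, C10 is bonded to a carbon of a benzene ring that has a methoxy group para to that bond. In the dimethoxyboryl member, C10 is bonded to a boron atom that carries two methoxy groups.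

The skeleton is a bicyclic lactone in both, with C3 and C8 as the bridgeheads. Three bridges join them: C10 and C6, with a double bond between them; C2 and C5, also joined by a double bond; and the lactone bridge, made of C11 with its carbonyl oxygen and the ring oxygen O1. Fluorine sits on C3, and C8 carries a hydrogen.

Both reactions break the same two bonds, C3-C11 and C8-O1, and no bond forms as drawn. O1-C11 rises to a double bond. C11 leaves with both its oxygens as carbon dioxide. The six carbons C3, C10, C6, C8, C5 and C2 remain in one ring, which ends as a benzene ring.

C10 is in neither breaking bond. It is bonded directly to C3, which loses C3-C11, so the changed group sits on the atom next to a reacting atom.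

The products in each case are carbon dioxide and that benzene ring, with fluorine on C3 and the member's group on C10.

Gaps of 1.0 kcal/mol or less are left uncalled; a barrier means, for both members, the height above the reactant at its lowest located minimum; the kind of energy and the level stay the same throughout: electronic energy, at B3LYP-D3(BJ)/def2-SVP; no structure is optimised anew in the solvent model: the geometries are the gas-phase ones.

In the gas phase one finds a barrier of 11.8 kcal/mol for the 4-methoxyphenyl member and of 13.3 kcal/mol for the dimethoxyboryl member: the 4-methoxyphenyl member has the lower barrier, by 1.5 kcal/mol.

The barriers in a conductor-like polarizable continuum model of toluene are 11.2 kcal/mol for the 4-methoxyphenyl member and 12.9 kcal/mol for the dimethoxyboryl member; the 4-methoxyphenyl member's is the lower by 1.7 kcal/mol.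

Going from the gas phase to the conductor-like model of toluene, the barrier of the 4-methoxyphenyl member moves by -0.6 kcal/mol, that of the dimethoxyboryl member by -0.4 kcal/mol; with its sign, as the dimethoxyboryl member's barrier less the 4-methoxyphenyl member's, the gap reads +1.5 kcal/mol and then +1.7 kcal/mol: a move of 0.2 kcal/mol.

Taking the counted pairs of the class together, 329 pairs of 247 reactions, by size, the median move is 0.5 kcal/mol for a barrier and 0.2 kcal/mol for a gap, and eight gaps of ten move by 0.4 kcal/mol or less; of the 129 pairs whose gap is called in the gas phase, the order in the conductor-like model of toluene is the same in 115, the reverse in none and too close to call in 14; this pair is among those counted.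

When a further pair of the class is taken up, what the gap is in the gas phase serves as the estimate in the conductor-like model of toluene, and eight of ten stay within 0.4 kcal/mol of that; a barrier by itself moves by 0.5 kcal/mol in the median, at least twice as far as a gap (0.2 kcal/mol); the 0.4 kcal/mol comes from the spread of the gaps' moves and says nothing of the error of the continuum model.

With 0.2 kcal/mol, the move of this pair's gap lies within the allowance of 0.4 kcal/mol; the order of the two holds, with the 4-methoxyphenyl member the lower in the gas phase as in the conductor-like model of toluene.

How often such an estimate holds was counted on some computed cases of the class; for further cases it may hold less often.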